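`C[SiH:5](C)[C:1](c1ccc(C#N)cc1)=[O:7]`

Two groups flank the carbonyl carbon C1 in `C[SiH:5](C)[C:1](c1ccc(C#N)cc1)=[O:7]`: a silyl group, attached through Si5, and a benzene ring that bears a cyano group para to C1. The drawn product is `C[SiH:5](C)[O:7][C:1]c1ccc(C#N)cc1`. As drawn, from left to right, this step is a 1,2-shift of silicon from carbon to oxygen in an acylsilane.

In the reactant, C1 has three neighbours, Si5, O7 and a ring carbon, and O7 has no other partner beyond its double bond to C1. Si5 carries two methyl groups and one hydrogen besides its bond to C1. Two drawn bonds change at silicon: Si5-C1 breaks and Si5-O7 forms. C1-O7 drops to a single bond. In the product, O7 stands between Si5 and C1, bonded to each. C1 there has two neighbours, O7 and the ring carbon: a neutral carbene carbon.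

The geometries are those optimised in the gas phase, and a solvent model enters by single-point energies on them; barriers are heights above the reactant at its lowest located minimum; one level serves throughout, B3LYP-D3(BJ)/def2-SVP, and the energies are electronic. This step's barrier stands at 36.8 kcal/mol in the gas phase and at 38.1 kcal/mol in a conductor-like polarizable continuum model of acetonitrile; that makes a shift of +1.3 kcal/mol. Among the steps counted for the class, 105 in all, eight of ten shifts lie from +0.2 kcal/mol to +1.7 kcal/mol, around a median of +1.0 kcal/mol; this step, itself counted, lies within that span. With a further step of the class in view, add 1.0 kcal/mol to the value in the gas phase, and the result estimates that step's barrier in the conductor-like model of acetonitrile; that estimate has a margin of 0.8 kcal/mol, the span's greatest distance from the median; what the margin covers is the shift's spread among the counted steps, not a model's error; with 0.8 kcal/mol of margin on 1.0 kcal/mol, eight cases of ten share the sign of the shift, while its size runs from +0.2 kcal/mol to +1.7 kcal/mol: which way is settled, how far is not. This step's barrier by the rule is 36.8 kcal/mol plus 1.0 kcal/mol, which is 37.8 kcal/mol; computed in the conductor-like model of acetonitrile, the barrier is 38.1 kcal/mol, a distance of 0.3 kcal/mol, inside the margin; the barrier in the gas phase, left as it is, lies 1.3 kcal/mol from the value computed in the conductor-like model of acetonitrile.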